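In the step `C/[CH:7]=[CH:5]/[CH2:1][SiH2:4]c1cccc([N+](=O)[O-])c1>>C[C@H:7]([CH:5]=[CH2:1])[SiH2:4]c1cccc([N+](=O)[O-])c1`, the bond Si4-C7 has to form and the bond Si4-C1 has to break. As drawn, from left to right, this step is a 1,3-silyl shift of an allylsilane. The silicon atom keeps its two hydrogens and its aryl ring with the nitro group; what it exchanges is its carbon partner, the methylene end C1 for C7, the carbon that carries the methyl group. Along the three-carbon chain the drawn double bond moves in the same step: C1-C5 rises to a double bond and C5-C7 drops to a single bond. The product therefore has a terminal double bond, and its silicon sits on the carbon bearing the methyl group.

How high is the saddle point between these two structures? One saddle point can be quoted as several numbers, all correct, so two further questions come with it. Which kind of energy is meant, and from which starting point is it counted?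

In what follows, barriers are counted from the reactant at its lowest located minimum; unless something else is named they are given in electronic energy, in the gas phase, at ωB97M-V/def2-TZVP//B3LYP-D3(BJ)/def2-SVP. On that footing the step carries a barrier of 46.3 kcal/mol in electronic energy above the reactant at its lowest located minimum at ωB97M-V/def2-TZVP//B3LYP-D3(BJ)/def2-SVP in the gas phase.

Going from electronic energy to electronic energy with zero-point energy at B3LYP-D3(BJ)/def2-SVP in the gas phase lowers the barrier, counted from the reactant at its lowest located minimum, by 1.2 kcal/mol. The step then carries a barrier of 45.1 kcal/mol in electronic energy with zero-point energy above the reactant at its lowest located minimum at ωB97M-V/def2-TZVP//B3LYP-D3(BJ)/def2-SVP in the gas phase.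

The enthalpy of activation is the difference in enthalpy between the saddle point and the reactant, that is, the difference in electronic energy plus the zero-point and thermal terms. Going from electronic energy to enthalpy at B3LYP-D3(BJ)/def2-SVP in the gas phase lowers the barrier, counted from the reactant at its lowest located minimum, by 1.5 kcal/mol. The calculation places the step at a barrier of 44.8 kcal/mol in enthalpy above the reactant at its lowest located minimum at ωB97M-V/def2-TZVP//B3LYP-D3(BJ)/def2-SVP in the gas phase.

Going from electronic energy to free energy (harmonic, 1 atm) at B3LYP-D3(BJ)/def2-SVP in the gas phase moves the barrier, counted from the reactant at its lowest located minimum, by 0.8 kcal/mol, which counts as about the same. The step carries a barrier of 45.5 kcal/mol in free energy (harmonic, 1 atm) above the reactant at its lowest located minimum at ωB97M-V/def2-TZVP//B3LYP-D3(BJ)/def2-SVP in the gas phase.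

The treatment of the low modes is a further choice. Going from electronic energy to free energy (low modes after Grimme, 1 atm) at B3LYP-D3(BJ)/def2-SVP in the gas phase moves the barrier, counted from the reactant at its lowest located minimum, by 0.9 kcal/mol, which counts as about the same. In the calculation the step then shows a barrier of 45.4 kcal/mol in free energy (low modes after Grimme, 1 atm) above the reactant at its lowest located minimum at ωB97M-V/def2-TZVP//B3LYP-D3(BJ)/def2-SVP in the gas phase.

The standard state remains as the last choice of this kind. With it the step stands at a barrier of 45.5 kcal/mol in free energy (harmonic, 1 M) above the reactant at its lowest located minimum at ωB97M-V/def2-TZVP//B3LYP-D3(BJ)/def2-SVP in the gas phase, beside a barrier of 45.4 kcal/mol in free energy (low modes after Grimme, 1 M) above the reactant at its lowest located minimum at ωB97M-V/def2-TZVP//B3LYP-D3(BJ)/def2-SVP in the gas phase.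

The other question concerns the starting point. All the values up to here begin at the reactant at its lowest located minimum, whereas the path has a minimum at its reactant end, and that minimum is a starting point of its own. The step carries a barrier of 45.4 kcal/mol in electronic energy above the minimum at the reactant end of the path at ωB97M-V/def2-TZVP//B3LYP-D3(BJ)/def2-SVP in the gas phase.

Where does the step lead, once the saddle point is passed? The step has a reaction energy in electronic energy between the minima at the two ends of the path at B3LYP-D3(BJ)/def2-SVP in the gas phase that comes to 3.7 kcal/mol. The calculation shows a reaction energy in electronic energy between the minima at the two ends of the path at ωB97M-V/def2-TZVP//B3LYP-D3(BJ)/def2-SVP in the gas phase that comes to 3.0 kcal/mol.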